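`[H]/N=[CH:1]/[N+:8]([N-:5]C)=[CH2:6]`

N5-C1 has to form and C1-N8 has to break, as you can read from this reaction: `[H]/N=[CH:1]/[N+:8]([N-:5]C)=[CH2:6]>>[H]/N=[CH:1]/[N:5](C)[N:8]=[CH2:6]`. This step is classed by the bonds that change in it: a carbon-nitrogen bond forms and a carbon-nitrogen bond breaks; the other members are steps that start from one molecule, taken from two public data sets and computed anew, that share this pattern. Of a structure only the changing bonds, and which of them have an atom in common, decide on membership; 9 non-hydrogen atoms is the largest member's size.

What is the reactant? It is one open-chain molecule with six heavy atoms and no ring. Start at N8, the atom with the formal positive charge. It has three neighbours: C1, N5 and the methylene carbon C6, to which it is joined by a double bond. N5 carries the formal negative charge, and its two neighbours are N8 and a methyl group. What sits on C1? One hydrogen, and a double bond to a nitrogen that carries a hydrogen of its own. Which atom do the two changing bonds have in common? It is C1: in the same step, C1-N8 breaks and N5-C1 forms. And what is new in the product? Its formal charges are gone. N5 is now a neutral nitrogen with three neighbours, C1, the methyl group and N8, while N8 is a neutral nitrogen with two neighbours, N5 and C6.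

The two barriers are taken from the minimum at the reactant end of the path; one level serves throughout, B3LYP-D3(BJ)/def2-SVP in the gas phase, for geometries and harmonic frequencies too; in this class one molecule passes through the saddle point. To the electronic barrier is added the change in zero-point energy, the energy that a molecule's vibrations keep even at absolute zero. For this step the calculation gives 36.4 kcal/mol in electronic energy and 34.7 kcal/mol with zero-point energy: its correction is -1.7 kcal/mol. Four in five of 49 counted steps of the class show a correction from -3.1 kcal/mol to -1.4 kcal/mol, median -2.2 kcal/mol; this step's correction lies inside that range. With only the electronic barrier of a further step in hand: take off 2.2 kcal/mol, keep 0.9 kcal/mol as margin; at least four of five counted steps lay inside. Checked on this step itself: 34.2 kcal/mol from the rule, 34.7 kcal/mol from the calculation, a distance of 0.5 kcal/mol, inside the margin.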